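Take this reaction and read the groups off it, atom by atom: `C=C/[CH:3]=[N+:4](/C)[O-:8].N#C[C:1](C#N)=[CH2:9]>>C=C[C@H:3]1[N:4](C)[O:8][C:1](C#N)(C#N)[CH2:9]1`. What sits on C3? A vinyl group and one hydrogen, and C3 is joined by a double bond to N4. What sits on N4? A methyl group and O8, and N4 carries the formal positive charge while O8 carries the formal negative one. Now turn to the other molecule. C1 bears two cyano groups, and its double bond runs to C9, a methylene end with two hydrogens. So the vinyl group stands on a reacting carbon, the methyl group on the nitrogen next to it, and both cyano groups on a single reacting carbon.

As drawn, from left to right, this step is a 1,3-dipolar cycloaddition of a nitrone to an alkene.

Which atoms meet which? Follow the labels into the product. C9 is now bonded to C3, so C3-C9 is a new bond. C1 is now bonded to O8, so O8-C1 is a new bond. That makes two bonds forming, one between two carbons and one between carbon and oxygen: the methylene end goes to the carbon with the vinyl group, and the carbon with the two cyano groups goes to the oxygen. And the double bonds? C3-N4 drops to a single bond, and C9-C1 drops to a single bond. N4-O8 is drawn as a single bond on both sides, and the product as drawn carries no formal charges. Read round the product and you get a five-membered ring: C3, N4, O8, C1, C9, and back to C3. What stays on each atom? C3 keeps its vinyl group and its hydrogen, N4 its methyl group, C1 both cyano groups, and C9 its two hydrogens. The double bond of the vinyl group and the triple bonds of the cyano groups are drawn the same on both sides, outside the ring. Where does that leave you at the saddle point? There the reacting atoms form a ring of five atoms.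

A bond's progress is the share made of its change in Wiberg bond order from end to end of the path; the energies, electronic, in the gas phase, at B3LYP-D3(BJ)/def2-SVP, count from the complex of the two partners. This step's barrier is 12.9 kcal/mol and its reaction energy -4.7 kcal/mol. The saddle point has C3-C9 at 1.96 Å (bond order 0.53) and O8-C1 at 2.32 Å (bond order 0.23). At the saddle point the two forming bonds have come 39% of their way on the mean; its class, 415 steps computed alike, has a median of 39%, with eight of ten from 30% to 42%: this step lies inside that span. Up to a reaction energy of -20.9 kcal/mol, their median, these steps make up the more downhill half, with saddle points at a median of 37%; the other half at 41%: in this class the bonds have come less far at the saddle points of the more downhill steps; this step is of the less downhill half. Beside two other classes computed alike, from the most downhill on, each with its median reaction energy and the median of how far the bonds have come at its saddle points: an intramolecular Diels-Alder reaction, 166 steps: -36.3 kcal/mol, 35%; this step's class, 415 steps: -20.9 kcal/mol, 39%; a [1,5]-sigmatropic shift of a silyl group around a cyclopentadiene ring, 152 steps: +1.4 kcal/mol, 51%. In this step's class the bonds have come within 9 points of the class's median in eight of ten or more of the steps: so much to allow for on a next step of the class; less far the more downhill that next step is. For steps much like this one the more reliable ωB97M-V/def2-TZVP puts the reaction energy about 10 kcal/mol lower than B3LYP-D3(BJ)/def2-SVP does, which would make it about -15 kcal/mol for this step. At ωB97M-V/def2-TZVP the median reaction energy for this step's class would be about -28 kcal/mol in place of -20.9 kcal/mol.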